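Let us put on the board what the forecaster could see, and what not. It saw the two reactants, `C[C:9](O)=[O:4]` and `[H]/N=[CH:6]\[C:3](N)=N\[H]`, the single product `[H]/N=[CH:6]\[O:4][C:9](C)(O)/[C:3](N)=N/[H]`, and the list of bonds that change. It saw no length, no bond order and no energy from any calculation.

We read the drawings ourselves for a moment. In the reactants C3 and C6 are bonded to each other, and C9 carries O4 as its carbonyl oxygen, beside a methyl group and a hydroxyl group. In the product O4 sits between C6 and C9, and C3 is bonded to C9. So C9-C3 forms, O4-C6 forms and C3-C6 breaks. C9-O4 drops to a single bond. The four reacting atoms, C3, C6, O4 and C9, make up a ring of four atoms at the transition state.

Now the reasoning from the structures alone. The forecaster reasoned that a four-centre exchange between a single bond and a carbonyl double bond would have poor orbital overlap, and that the barrier should therefore be very high. It thought that the bond between the two trigonal carbons would be hard to break. The forecaster judged the acid carbonyl carbon to be a weak electrophile. Some relief was expected from polarisation: the forecaster pictured the oxygen attacking the imine carbon, with the amidine carbon expected to shift over with its bonding pair. The forecaster thought the amino group would help that shifting fragment somewhat. Even with that help it expected the barrier to stay very high.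

On geometry, the forecaster expected the old carbon-carbon bond to be stretched well beyond a normal bond. It expected the new carbon-carbon bond to be partly made, at a distance somewhat under that of the old one. The forecaster concluded that a saddle point with the old bond largely gone and the new bonds well on should be called late.

The RGD1 data set gives the saddle point and the energies: electronic energies at B3LYP-D3/TZVP in the gas phase, each side as the set optimised it, each molecule on its own. Ours, on the set's geometries, are the bond orders (Wiberg, IAO basis) and the IAO charges, at B3LYP-D3(BJ)/def2-SVP. The set assigned the saddle point to this reaction with a trained classifier, and it reports no path followed from it at a DFT level.

We begin with geometry, and with the new carbon-carbon contact. The optimised saddle point has C9-C3 at 2.21 Å at the transition state. On that distance, the forecast of 1.90 Å for C9-C3 was 0.31 Å too short. Next to it in the four-membered ring is the bond being given up, and here we find C3-C6 at 2.03 Å. The forecast of 2.10 Å for C3-C6 was 0.07 Å too long, which counts as a hit. The third side of the ring is the oxygen-carbon contact, with O4-C6 at 1.70 Å.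

How far has each bond come in terms of bond order? For the new carbon-carbon bond, C9-C3 has made 28% of its change in bond order. For the other two, O4-C6 has made 48% of its change in bond order, and C3-C6 has made 60% of its change in bond order. Setting the two forming bonds side by side, the bond order of O4-C6 at the transition state, 0.51, is larger than that of C9-C3, 0.26. The carbonyl bond itself shows a bond order of 1.23 for C9-O4 at the transition state. Over the set, on average the three forming and breaking bonds stand at 45% of their change in bond order. That brings us to the look of the saddle point: the blind forecast that the transition state would be late does not hold: this is a central transition state.

The energies go up on the board now. Between the two sides the data set has a reaction energy of -4.4 kcal/mol. For the way back we write down a reverse barrier above the product that comes to 82.0 kcal/mol. In the forward direction the calculation gives a 77.6 kcal/mol barrier above the separate reactants. Against this number, the blind forecast of 85.0 kcal/mol for the barrier was 7.4 kcal/mol too high.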